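The bonds to be made and broken are read from the labelled reaction `[H]/N=C/[c:7]1o[n:1][c:6](N)[cH:9]1>>[H]/N=C/[C:7]12O[N:1]1[C:6](N)=[CH:9]2`. The bonds that change in this step: a carbon-nitrogen bond forms, an aromatic carbon-carbon bond becomes a double bond, an aromatic carbon-carbon bond becomes a single bond, an aromatic carbon-nitrogen bond becomes a single bond, an aromatic carbon-oxygen bond becomes a single bond and an aromatic nitrogen-oxygen bond becomes a single bond; the members of its class, steps that start from one molecule, drawn from two public data sets and recomputed here, share this pattern. Of a structure only the changing bonds, and which of them have an atom in common, decide on membership; 10 non-hydrogen atoms is the largest member's size. The reactant is an isoxazole, a five-membered aromatic ring that runs from C7 through the ring oxygen, N1, C6 and C9 back to C7. C7 carries an imine group through that group's carbon, C6 carries an amino group, C9 carries one hydrogen, and N1 carries no substituent. C7 and N1 are both bonded to the ring oxygen. The one bond to be made is C7-N1, between these two atoms, and no bond has to be broken outright. Around the ring, C7-C9 drops to a single bond, C6-N1 drops to a single bond, and C6-C9 rises to a double bond. The product, `[H]/N=C/[C:7]12[CH:9]=[C:6](N)[N:1]1O2`, is a bicycle in which C7-N1 is the shared edge of a new three-membered ring, closed by the oxygen, and a new four-membered ring, closed by C6 and C9. C7 now bears the imine group, the oxygen, N1 and C9, and N1 now bears the oxygen, C6 and C7. Counted from the minimum at the reactant end of the path: electronic energies, gas phase, geometries from B3LYP-D3(BJ)/def2-SVP throughout. This step's barrier is 93.0 kcal/mol at B3LYP-D3(BJ)/def2-SVP and 89.7 kcal/mol at ωB97M-V/def2-TZVP: it moves by -3.3 kcal/mol. Its class, 33 steps computed alike, has a median of -3.3 kcal/mol for that change, with eight of ten from -4.0 kcal/mol to -2.8 kcal/mol: this step lies inside that span. What carries over to a next step computed alike is the barrier at B3LYP-D3(BJ)/def2-SVP plus the class's median, with an allowance of 0.7 kcal/mol, as an estimate of the barrier at ωB97M-V/def2-TZVP: of the steps counted, eight of ten or more bear that out. On this step itself the barrier at B3LYP-D3(BJ)/def2-SVP lies 3.3 kcal/mol from the one at ωB97M-V/def2-TZVP; the median added brings it to 89.7 kcal/mol, 0.0 kcal/mol away: within the allowance. This step belongs to the 33 steps counted.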